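The forecaster thought first of a ring of six reacting atoms in which an ethyl carbon and a hydrogen change partners. The structures themselves show what has to happen. The reactants are `[NH:6]=[CH2:2]` and `CC[C:8](=[NH:7])[CH2:1]C`, the products `CC[C:8]#[N:7]` and `C[CH2:1][CH2:2][NH2:6]`. C2-C1 forms and N6-H7 forms. C1-C8 breaks and H7-N7 breaks. The ring of reacting atoms holds C2, C1, C8, N7, H7 and N6.

How high would the barrier be? The forecaster reasoned that handing a saturated alkyl carbon from one carbon to another is intrinsically hard. It expected C1 to be close to five-coordinate at the transition state, with poor overlap to both partners expected there. The forecaster thought that no neighbouring group would steady any charge or radical character on that carbon. It expected the shift of the hydrogen between the two nitrogens to be easy by comparison. The lone pair on N6 should draw H7 over and should thereby make C2 readier for attack by C1. Even with that help the forecaster expected a very costly step.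

What would the changing bonds look like? The forecaster argued that the carbon transfer is the heart of the barrier, so C1-C8 should be strongly stretched at the transition state. H7 was expected to sit closer to N6 than to N7.

Where would the transition state lie? The forecaster assumed a nearly even energy balance between the two sides. It pictured a carbon-carbon bond that would be stretched but not wholly broken. From these two points the forecaster concluded that the transition state would be central.

The RGD1 data set reports no path followed from this saddle point at a DFT level; it assigned the saddle point to this reaction with a trained classifier. The saddle point and the energies are the set's: electronic energies at B3LYP-D3/TZVP in the gas phase, each side as the set optimised it, each molecule on its own. Ours, at B3LYP-D3(BJ)/def2-SVP on the set's geometries, are the bond orders (Wiberg, IAO basis) and the IAO charges.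

What does the breaking carbon-carbon bond look like? The optimised saddle point has a C1-C8 distance of 2.15 Å at the transition state. On this length, the forecast of 2.10 Å for C1-C8 was 0.05 Å too short, which counts as a hit. Its partner in the carbon transfer stands at a C2-C1 distance of 2.54 Å.

Where does the hydrogen sit? The geometry shows an N6-H7 distance of 1.08 Å and an H7-N7 distance of 1.62 Å. The forecast of 1.15 Å for N6-H7 was 0.07 Å too long, which counts as a hit.

How much of each bond is there in terms of bond order? For the two forming bonds, the bond order of C2-C1 at the transition state, 0.30, is smaller than that of N6-H7, 0.70. For the two breaking bonds, the bond order of C1-C8 at the transition state, 0.43, is larger than that of H7-N7, 0.19. The two bonds that only change their order appear with a C8-N7 bond order of 2.45 at the transition state and a C2-N6 bond order of 1.53.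

How far has each bond come? On the carbon side, C2-C1 has made 30% of its change in bond order, and C1-C8 has made 57% of its change in bond order. On the hydrogen side, N6-H7 has made 75% of its change in bond order, and H7-N7 has made 79% of its change in bond order. Between the two transfers, at the transition state, N6-H7 is further along than C1-C8, and H7-N7 is further along than C2-C1 at the transition state. Over the whole ring, on average the four forming and breaking bonds stand at 60% of their change in bond order at the transition state.

What follows for the place of the saddle point between the two sides? The blind forecast that the transition state would be central does not hold: the saddle point is late.

How do the two sides compare in energy? The calculation finds a reaction energy that comes to -16.0 kcal/mol. At this level, for the separate molecules, the step is more downhill than the nearly even balance that the forecaster assumed. The way back has a reverse barrier above the separate products that comes to 81.7 kcal/mol.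

How high is the climb in the forward direction? The data set has a barrier of 65.7 kcal/mol above the separate reactants. As to that height, the blind forecast of 70.0 kcal/mol for the barrier was 4.3 kcal/mol too high. A second calculation, at the more reliable ωB97M-V/def2-TZVP//B3LYP-D3(BJ)/def2-SVP and with each molecule at its lowest located minimum, gives this step a forward barrier of 73.2 kcal/mol.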